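Start with what is drawn: `[CH:4]#[N+:6][O-:9].C/[N:7]=[CH:8]/CC(F)(F)F>>C[N:7]1[CH:4]=[N:6][O:9][C@@H:8]1CC(F)(F)F`. In `[CH:4]#[N+:6][O-:9]`, C4 carries one hydrogen and is triple-bonded to N6, which bears a formal plus charge and holds O9 with its formal minus charge. In `C/[N:7]=[CH:8]/CC(F)(F)F`, N7 carries a methyl group and is double-bonded to C8, while C8 carries a hydrogen and a methylene group that holds the trifluoromethyl group. C4-N7 and O9-C8 are the new bonds, C4-N6 drops from a triple to a double bond, and N7-C8 drops to a single bond. The product holds a five-membered ring.

As drawn, from left to right, this step is a 1,3-dipolar cycloaddition of a nitrile oxide to an imine.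

A synthetic chemist handed "the barrier" of this step has two plain questions. How high is the pass between these molecules and the ring? And which number is meant when one saddle point can be quoted in several kinds of energy?

A word on the bookkeeping: barriers are counted from the separated molecules; unless something else is named they are given in electronic energy, in the gas phase, at ωB97M-V/def2-TZVP//B3LYP-D3(BJ)/def2-SVP. The calculation places the saddle point at a 13.1 kcal/mol barrier in electronic energy above the separated molecules at ωB97M-V/def2-TZVP//B3LYP-D3(BJ)/def2-SVP in the gas phase. Zero-point motion is the first thing to put in, and the computed figure is then a 14.5 kcal/mol barrier in electronic energy with zero-point energy above the separated molecules at ωB97M-V/def2-TZVP//B3LYP-D3(BJ)/def2-SVP in the gas phase. On the next rung, going from electronic energy to enthalpy at B3LYP-D3(BJ)/def2-SVP in the gas phase moves the barrier, counted from the separated molecules, by 0.6 kcal/mol, which counts as about the same. The figure itself is a 13.7 kcal/mol barrier in enthalpy above the separated molecules at ωB97M-V/def2-TZVP//B3LYP-D3(BJ)/def2-SVP in the gas phase.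

Free energy is the rung after that, and here going from electronic energy to free energy (harmonic, 1 atm) at B3LYP-D3(BJ)/def2-SVP in the gas phase raises the barrier, counted from the separated molecules, by 11.5 kcal/mol. The saddle point then stands at a 24.6 kcal/mol barrier in free energy (harmonic, 1 atm) above the separated molecules at ωB97M-V/def2-TZVP//B3LYP-D3(BJ)/def2-SVP in the gas phase. With the low modes treated after Grimme, the calculation has a 25.5 kcal/mol barrier in free energy (low modes after Grimme, 1 atm) above the separated molecules at ωB97M-V/def2-TZVP//B3LYP-D3(BJ)/def2-SVP in the gas phase.

The standard state is the reference amount of each species to which a free energy refers: a fixed pressure for a gas, a fixed concentration for dissolved molecules. On the molar footing, the harmonic treatment gives a 22.7 kcal/mol barrier in free energy (harmonic, 1 M) above the separated molecules at ωB97M-V/def2-TZVP//B3LYP-D3(BJ)/def2-SVP in the gas phase. The Grimme treatment on that footing gives a 23.6 kcal/mol barrier in free energy (low modes after Grimme, 1 M) above the separated molecules at ωB97M-V/def2-TZVP//B3LYP-D3(BJ)/def2-SVP in the gas phase.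

Where does the step lead? The ring closure shows a reaction energy of -35.1 kcal/mol in electronic energy between the minima at the two ends of the path at B3LYP-D3(BJ)/def2-SVP in the gas phase. The step has a reaction energy of -40.3 kcal/mol in electronic energy between the minima at the two ends of the path at ωB97M-V/def2-TZVP//B3LYP-D3(BJ)/def2-SVP in the gas phase.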